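Start with what sits at the labelled atoms in the reaction as drawn, `CC(C)C[C@@:7]1(C)[CH:3]=[CH:4][CH2:9]1>>CC(C)C/[C:7](C)=[CH:3]/[CH:4]=[CH2:9]`: C7 carries a methyl group and an isobutyl group, C9 is a methylene, and C3 and C4 each carry one hydrogen. As drawn, from left to right, this step is an electrocyclic ring opening of a cyclobutene.

What is the reactant, then? It is a four-membered ring of C7, C3, C4 and C9, with a double bond between C3 and C4. You can walk round it: C7 is joined to C3, C3 to C4, C4 to C9, and C9 back to C7. C7 is the one ring carbon with no hydrogen, and with its two groups and its two ring neighbours it is a stereocentre as drawn. Look along the isobutyl group and you find a methylene on C7, and next to that a carbon with two methyl groups; no bond of that group changes. What about the other ring carbons? C3, C4 and C9 carry nothing beyond hydrogen. The molecule holds carbon and hydrogen alone and has no formal charge.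

Which bonds change? C7-C9 breaks, and no bond forms between atoms that were unconnected. C7-C3 rises to a double bond, C4-C9 rises to a double bond, and C3-C4 drops to a single bond. What do you have at the end? An open-chain diene with new double bonds at C7-C3 and C4-C9: C7 now bears the methyl and isobutyl groups and is a stereocentre no longer, C9 is a terminal methylene, and the product is drawn with the methyl group on the same side of C7-C3 as C4.

Electronic energies in the gas phase, barriers from the reactant at its lowest located minimum; both levels on geometries from B3LYP-D3(BJ)/def2-SVP. From M06-2X/def2-TZVP to ωB97M-V/def2-TZVP this step's barrier goes from 39.2 kcal/mol to 39.4 kcal/mol: by +0.2 kcal/mol. Of its class 208 steps are computed alike: for them that move has a median of +0.3 kcal/mol, and eight of ten lie between 0.0 kcal/mol and +0.9 kcal/mol: this step lies inside that span. A small median move, +0.3 kcal/mol: on a next step of this class computed alike allow for 0.6 kcal/mol around the barrier at M06-2X/def2-TZVP with the median added: so near the sum came to the barrier at ωB97M-V/def2-TZVP in eight of ten or more of these steps. Held against this step: the sum, 39.5 kcal/mol, lies 0.1 kcal/mol from the barrier at ωB97M-V/def2-TZVP, 39.4 kcal/mol: inside the allowance.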